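`C[Se@@:1](=[O:5])[CH2:2][CH2:4]c1ccc(Br)cc1`

What has to happen to H4-O5, H4-C4, C2-Se1 and C4-C2 in `C[Se@@:1](=[O:5])[CH2:2][CH2:4]c1ccc(Br)cc1>>C[Se:1][OH:5].Brc1ccc([CH:4]=[CH2:2])cc1`, and what barrier does the calculation give for that change? As drawn, from left to right, this step is a selenoxide syn elimination.

H4-O5 is the one bond that forms, H4-C4 and C2-Se1 are the two that break, C4-C2 rises to a double bond, and Se1-O5 drops to a single bond. The reactant `C[Se@@:1](=[O:5])[CH2:2][CH2:4]c1ccc(Br)cc1` is one neutral molecule with no formal charge drawn on any atom. Se1 is a stereocentre as drawn and carries three groups: a methyl group, the oxygen O5 by a double bond, and the methylene carbon C2. O5 has no neighbour apart from Se1, and it bears no hydrogen. The chain from selenium to the ring consists of two methylene carbons. C2 is joined to Se1 and to C4. C4 is joined to C2, to the ring and to two hydrogens, and H4 is one of these two. The ring is a benzene ring with a bromine atom para to the chain. The methyl group, the ring and the bromine atom have no bond among those that change.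

One molecule gives two. In `C[Se:1][OH:5]`, O5 bears the former H4 and Se1 bears the methyl group and O5, with no carbon chain on it. In `[CH2:2]=[CH:4]c1ccc(Br)cc1`, a vinyl group stands on the ring: C4 bears the ring and one hydrogen, and C2 is a methylene end.

Barriers from the reactant at its lowest located minimum, in electronic energy, in the gas phase, on geometries optimised at B3LYP-D3(BJ)/def2-SVP. This step's barrier reads 17.5 kcal/mol at B3LYP/def2-SVP and 18.4 kcal/mol at B3LYP-D3(BJ)/def2-SVP, a move by +0.9 kcal/mol. Among the 57 steps of its class computed alike the median move is +0.7 kcal/mol; between +0.1 kcal/mol and +1.3 kcal/mol lie eight of ten: this step lies inside that span. What to allow for on a next step of this class computed alike: 0.6 kcal/mol around the barrier at B3LYP/def2-SVP with the class's median added, as in eight of ten or more of these steps. For this step too the sum came within the allowance: 18.2 kcal/mol, 0.2 kcal/mol from its barrier at B3LYP-D3(BJ)/def2-SVP; without the median added the miss is 0.9 kcal/mol; this step is one of the 57 steps counted.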